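What the forecaster could see were the structures, the bonds that change, the level and the medium; what it could not see was any number of the calculation. A synthetic chemist starts in the same place, by tracing the atoms. The step as drawn is `FC(F)(F)[C:5]([CH2:3][C@@H:7](c1ccccc1)[CH:6]=[CH2:8])=[CH2:2]>>FC(F)(F)[C:5](=[CH2:3])[CH2:2][CH2:8]/[CH:6]=[CH:7]/c1ccccc1`.

As drawn, from left to right, this step is a Cope rearrangement.

On the left, C5 carries the trifluoromethyl group and has a double bond to the methylene end C2. A single bond joins C5 to C3, and another joins C3 to C7. C7 carries the phenyl group and is joined to C6, which has a double bond to the methylene end C8. Counting along the chain gives C2, C5, C3, C7, C6 and C8, six carbons with C2 and C8 at the open ends. On the right, C8-C2 forms and C7-C3 breaks. C3-C5 and C6-C7 each rise to a double bond, while C5-C2 and C8-C6 each drop to a single bond. The phenyl group now sits on a double bond. The path in question runs through a boat, with the six carbons in a ring at the transition state.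

The forecaster began with the substituents. The forecaster reasoned that the phenyl group on C7 would stabilise the partial radical character at that end of the breaking bond. That should lower the barrier somewhat. The trifluoromethyl group on C5 should do little at the ends of the two bonds being made and broken. The boat should carry a penalty from eclipsing of the two allyl halves. The forecaster assumed that this penalty would depend little on the substituents. It expected the boat barrier to sit well above that of a chair. For the geometry, it expected the phenyl group to end up conjugated with the new double bond C6-C7. The forecaster argued that this and the radical stabilisation would leave C7-C3 noticeably stretched. C8-C2 should be somewhat shorter than C7-C3. The forecaster concluded that the transition state would be central and balanced between reactant and product geometry.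

Now the optimised structures. The saddle point has a single imaginary frequency of 464i cm-1, and the path runs in one stage.

Take the bond that breaks. The calculation has a C7-C3 distance of 1.55 Å at the reactant end of the path and a C7-C3 distance of 2.21 Å at the transition state. The forecast of 2.25 Å for C7-C3 was 0.04 Å too long, which counts as a hit.

Next comes the bond that forms, with a C8-C2 distance of 1.55 Å at the product end of the path and a C8-C2 distance of 2.29 Å at the transition state. The forecast of 2.15 Å for C8-C2 was 0.14 Å too short, which counts as a hit. Set side by side, C8-C2 at the transition state, 2.29 Å, is longer than C7-C3, 2.21 Å. The forecast that C8-C2 would be the shorter of the two does not hold.

Distances are one measure of a bond, and a second one comes next: bond orders are Wiberg bond orders in the IAO basis and charges are IAO charges, at B3LYP-D3(BJ)/def2-SVP. The two single bonds in play show a bond order of 0.35 for C8-C2 at the transition state and a bond order of 0.40 for C7-C3. The two bonds headed for double bonds show a bond order of 1.37 for C6-C7 and a bond order of 1.42 for C3-C5. The two bonds headed for single bonds show a bond order of 1.53 for C8-C6 and a bond order of 1.46 for C5-C2.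

Counted as progress, C8-C2 has covered 36% of the way to its product bond order, and C7-C3 has covered 59% of the way to its product bond order. At the transition state, C7-C3 is further along than C8-C2. On average the two forming and breaking bonds stand at 47% of their change in bond order at the transition state, with a synchronicity of 0.75 at the transition state. As for the look of the saddle point, the blind forecast that the transition state would be central holds: the saddle point is central.

That leaves the energy of the step. The level is ωB97M-V/def2-TZVP//B3LYP-D3(BJ)/def2-SVP in the gas phase and the energies are given in electronic energy with zero-point energy, unless something else is named; a barrier is counted from the reactant at its lowest located minimum. For the step as a whole, the calculation has a reaction energy of -2.2 kcal/mol in electronic energy with zero-point energy between the separate, relaxed molecules of the two sides at ωB97M-V/def2-TZVP//B3LYP-D3(BJ)/def2-SVP in the gas phase. To get across, the molecule has to pass a 40.5 kcal/mol barrier in electronic energy with zero-point energy above the reactant at its lowest located minimum at ωB97M-V/def2-TZVP//B3LYP-D3(BJ)/def2-SVP in the gas phase. The blind forecast of 36.0 kcal/mol for the barrier in electronic energy with zero-point energy above the reactant at its lowest located minimum at ωB97M-V/def2-TZVP//B3LYP-D3(BJ)/def2-SVP in the gas phase was 4.5 kcal/mol too low.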